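In `N[C:8](=[O:5])[C:4](N)(N)[CH:7]=O` the quaternary carbon C4 bears two amino groups, a formyl group through C7 and a primary amide group through C8. The amide oxygen O5 is doubly bonded to C8, so O5 and C7 are separated by the two carbons C8 and C4. In the product `N[C:8]([O:5][CH:7]=O)=[C:4](N)N` the formyl carbon has left C4 and sits on O5 as a formate ester. As drawn, four bonds take part. C7-O5 forms and C4-C7 breaks. C4-C8 rises to a double bond, and C8-O5 drops to a single bond. The formyl group thus migrates from carbon to oxygen across the amide carbon, and at the saddle point the reacting atoms C4, C7, O5 and C8 form a ring of four atoms.

The structures as drawn say nothing about the energy of this passage. How high is the barrier, and how does the product stand against the reactant? How far does either number depend on the level at which it is evaluated? The saddle point and the minima on both sides were optimised at B3LYP-D3(BJ)/def2-SVP, and the other levels enter as single points on those structures. On conventions, barriers are counted from the minimum at the reactant end of the path; unless something else is named they are given in electronic energy, in the gas phase, at B3LYP-D3(BJ)/def2-SVP.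

For the geometry's own level the calculation finds a 56.6 kcal/mol barrier in electronic energy above the minimum at the reactant end of the path at B3LYP-D3(BJ)/def2-SVP in the gas phase. The product end of the path has a reaction energy in electronic energy between the minima at the two ends of the path at B3LYP-D3(BJ)/def2-SVP in the gas phase that comes to 19.8 kcal/mol.

The level named next keeps the basis set and omits the dispersion term, and it yields a 56.1 kcal/mol barrier in electronic energy above the minimum at the reactant end of the path at B3LYP/def2-SVP//B3LYP-D3(BJ)/def2-SVP in the gas phase. Set against the reference, in electronic energy in the gas phase, the change from B3LYP-D3(BJ)/def2-SVP to B3LYP/def2-SVP//B3LYP-D3(BJ)/def2-SVP moves the barrier, counted from the minimum at the reactant end of the path, by 0.5 kcal/mol, which counts as about the same. Its companion quantity is a reaction energy in electronic energy between the minima at the two ends of the path at B3LYP/def2-SVP//B3LYP-D3(BJ)/def2-SVP in the gas phase that comes to 18.3 kcal/mol.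

The two remaining levels share another basis set. One of them returns a 57.0 kcal/mol barrier in electronic energy above the minimum at the reactant end of the path at M06-2X/def2-TZVP//B3LYP-D3(BJ)/def2-SVP in the gas phase, along with a reaction energy in electronic energy between the minima at the two ends of the path at M06-2X/def2-TZVP//B3LYP-D3(BJ)/def2-SVP in the gas phase that comes to 17.8 kcal/mol. Here in electronic energy in the gas phase, the change from B3LYP-D3(BJ)/def2-SVP to M06-2X/def2-TZVP//B3LYP-D3(BJ)/def2-SVP moves the barrier, counted from the minimum at the reactant end of the path, by 0.4 kcal/mol, which counts as about the same.

The other of the pair assigns the migration a 58.3 kcal/mol barrier in electronic energy above the minimum at the reactant end of the path at ωB97M-V/def2-TZVP//B3LYP-D3(BJ)/def2-SVP in the gas phase. The two ends of the path are then separated by a reaction energy in electronic energy between the minima at the two ends of the path at ωB97M-V/def2-TZVP//B3LYP-D3(BJ)/def2-SVP in the gas phase that comes to 20.8 kcal/mol. For the barrier, in electronic energy in the gas phase, the change from B3LYP-D3(BJ)/def2-SVP to ωB97M-V/def2-TZVP//B3LYP-D3(BJ)/def2-SVP raises the barrier, counted from the minimum at the reactant end of the path, by 1.7 kcal/mol.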